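I start with what is drawn in `C/[C:1](N)=[N:3]\[C:7](N)=[CH:5]\C`. C1 carries a methyl group and an amino group and is double-bonded to N3. N3 is single-bonded to C7. C7 carries an amino group of its own and is double-bonded to C5. C5 carries one hydrogen and a methyl group. The four reacting atoms make a chain, C1, N3, C7, C5.

Now the product, `C[C:1]1(N)[N:3]2[C:7]1(N)[CH:5]2C`. C7-C1 forms. C5-N3 forms. C1-N3 drops to a single bond, and C7-C5 drops to a single bond. I count the rings as drawn. C1, N3 and C7 make a three-membered ring. N3, C7 and C5 make another three-membered ring. The two rings share one edge, so the product is bicyclic. Every substituent stays on the atom where it began.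

The whole path is one step with one saddle point between two minima. All three structures were optimised at B3LYP-D3(BJ)/def2-SVP in the gas phase. The remaining levels are single points on those structures.

My questions are these. How high is the barrier at the level of the geometries? What does each of the remaining levels give for it? How far does each one differ from the geometry's own level, and in which direction?

I fix the convention before any energy: unless something else is named, an energy here is an electronic energy at B3LYP-D3(BJ)/def2-SVP in the gas phase, and a barrier is counted from the minimum at the reactant end of the path.

I take the barriers as a set: keeping the structures of the saddle point and of the minima on both sides as B3LYP-D3(BJ)/def2-SVP gave them, the barrier in electronic energy above the minimum at the reactant end of the path in the gas phase is 78.9 kcal/mol at B3LYP-D3(BJ)/def2-SVP, 79.3 kcal/mol at B3LYP/def2-SVP, 76.7 kcal/mol at M06-2X/def2-TZVP and 76.1 kcal/mol at ωB97M-V/def2-TZVP.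

Next the two ends of the path. At the geometry's own level I find a 42.5 kcal/mol reaction energy in electronic energy between the minima at the two ends of the path at B3LYP-D3(BJ)/def2-SVP in the gas phase. Then comes a 42.6 kcal/mol reaction energy in electronic energy between the minima at the two ends of the path at B3LYP/def2-SVP//B3LYP-D3(BJ)/def2-SVP in the gas phase. The third level has a 35.3 kcal/mol reaction energy in electronic energy between the minima at the two ends of the path at M06-2X/def2-TZVP//B3LYP-D3(BJ)/def2-SVP in the gas phase. The fourth has a 36.4 kcal/mol reaction energy in electronic energy between the minima at the two ends of the path at ωB97M-V/def2-TZVP//B3LYP-D3(BJ)/def2-SVP in the gas phase.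

Now the shifts of the barrier, in the same order of levels. In electronic energy in the gas phase, the change from B3LYP-D3(BJ)/def2-SVP to B3LYP/def2-SVP//B3LYP-D3(BJ)/def2-SVP moves the barrier, counted from the minimum at the reactant end of the path, by 0.4 kcal/mol, which counts as about the same. In electronic energy in the gas phase, the change from B3LYP-D3(BJ)/def2-SVP to M06-2X/def2-TZVP//B3LYP-D3(BJ)/def2-SVP lowers the barrier, counted from the minimum at the reactant end of the path, by 2.2 kcal/mol. In electronic energy in the gas phase, the change from B3LYP-D3(BJ)/def2-SVP to ωB97M-V/def2-TZVP//B3LYP-D3(BJ)/def2-SVP lowers the barrier, counted from the minimum at the reactant end of the path, by 2.8 kcal/mol.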